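The question is how high the barrier of the step below lies and by how much that number differs among three levels of theory.

On the left of `CO[C:8]1=[CH:1][C:5](=O)[C@@H:6]1Oc1ccccc1>>CO/[C:8]([CH:1]=[C:5]=O)=[CH:6]\Oc1ccccc1`, a methoxy group sits on C8, and C8 is doubly bonded to C1, which carries one hydrogen. C5 is a carbonyl carbon bonded to C1 and to C6. C6 carries a phenoxy group and one hydrogen, and it is also bonded to C8. The left-hand molecule therefore holds a ring of four carbon atoms.

Reading across the arrow, C5-C6 breaks, so the ring is lost. C5-C1 rises to a double bond, and C5 keeps its oxygen. C8-C6 rises to a double bond as well, while C1-C8 drops to a single bond. The methoxy group stays on C8 and the phenoxy group stays on C6.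

The step drawn here, read from left to right, is an electrocyclic ring opening of a cyclobutenone to a vinylketene.

The saddle point and the minima on both sides of it were optimised at B3LYP-D3(BJ)/def2-SVP in the gas phase. The levels B3LYP/def2-SVP and ωB97X-D/def2-SVP are single points on those geometries.

What does the dispersion term contribute to the barrier of this step? What does the passage to the second named level do to it? And how high is the barrier at each of the three levels?

Energies are given in electronic energy at B3LYP-D3(BJ)/def2-SVP in the gas phase, unless something else is named, and a barrier is counted from the reactant at its lowest located minimum.

The shifts come ahead of the barriers themselves. At B3LYP-D3(BJ)/def2-SVP, in electronic energy, the D3(BJ) dispersion term moves the barrier, counted from the reactant at its lowest located minimum, by 0.9 kcal/mol, which counts as about the same. For the passage to the range of the second named level, going from B3LYP-D3(BJ)/def2-SVP to ωB97X-D/def2-SVP//B3LYP-D3(BJ)/def2-SVP, in electronic energy in the gas phase, raises the barrier, counted from the reactant at its lowest located minimum, by 5.6 kcal/mol.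

Now the heights themselves, for this one saddle point. As computed, on the geometries optimised at B3LYP-D3(BJ)/def2-SVP, the saddle point's and those of the minima on both sides, the barrier in electronic energy above the reactant at its lowest located minimum in the gas phase comes to 21.6 kcal/mol at B3LYP-D3(BJ)/def2-SVP, 22.4 kcal/mol at B3LYP/def2-SVP and 27.1 kcal/mol at ωB97X-D/def2-SVP.

There remains the energy gap between the two sides of the arrow, between the four-membered ring on the left and the open chain on the right. In the calculation the step comes with a reaction energy of 3.4 kcal/mol in electronic energy between the separate, relaxed molecules of the two sides at B3LYP-D3(BJ)/def2-SVP in the gas phase. Beside it stands a reaction energy of 4.0 kcal/mol in electronic energy between the separate, relaxed molecules of the two sides at B3LYP/def2-SVP//B3LYP-D3(BJ)/def2-SVP in the gas phase. The third entry is a reaction energy of 8.0 kcal/mol in electronic energy between the separate, relaxed molecules of the two sides at ωB97X-D/def2-SVP//B3LYP-D3(BJ)/def2-SVP in the gas phase.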